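Which bonds change in the step `C[B:4](C)[CH2:6][C:9](c1cccc(C#N)c1)=[O:3]>>C[B:4](C)[O:3][C:9](c1cccc(C#N)c1)=[CH2:6]`, and what barrier does the calculation give for it? B4 carries two methyl groups and the methylene carbon C6, which gives boron three carbon neighbours and no bond to oxygen. C6 bears two hydrogens and links B4 to the carbonyl carbon C9. C9 holds the doubly bonded oxygen O3 and an aryl group, and that aryl group carries a cyano group meta to the ring carbon attached to C9. No atom in the drawing has a formal charge. The step drawn here, read from left to right, is a 1,3-shift of boron from carbon to oxygen in an alpha-boryl ketone. One molecule stands on each side of the arrow, and the two are isomers, with the same atoms on both sides. Four atoms take part, B4, C6, C9 and O3, and four bonds among them change. B4-O3 forms, giving boron a bond to the carbonyl oxygen. B4-C6 breaks, and C6 no longer bears boron. C6-C9 rises to a double bond. C9-O3 drops to a single bond. The two methyl groups on B4, the two hydrogens on C6, the aryl group on C9 and the cyano group on the ring are untouched: each keeps the same neighbours on both sides of the arrow. In the product, O3 bridges B4 and C9, the three neighbours of B4 are two methyl carbons and O3, and C6 is a methylene end doubly bonded to C9. Barriers from the reactant at its lowest located minimum, in electronic energy, in the gas phase, on geometries optimised at B3LYP-D3(BJ)/def2-SVP. This step's barrier is 9.2 kcal/mol at B3LYP/def2-SVP and 10.2 kcal/mol at B3LYP-D3(BJ)/def2-SVP: it moves by +1.0 kcal/mol. The 59 steps of its class computed alike show +0.9 kcal/mol in the median for that change, eight of ten between 0.0 kcal/mol and +1.6 kcal/mol: this step lies inside that span. The barrier at B3LYP/def2-SVP with the class's median added came within 0.9 kcal/mol of the barrier at B3LYP-D3(BJ)/def2-SVP in eight of ten or more of these steps: allow for as much on a next step of the class. On this step itself 9.2 kcal/mol with the median added gives 10.1 kcal/mol, 0.1 kcal/mol from the 10.2 kcal/mol at B3LYP-D3(BJ)/def2-SVP: within that allowance; with nothing added the two barriers lie 1.0 kcal/mol apart; this step is one of the 59 steps counted.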